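`COc1cc[n:5]cc1.[CH3:3][Br:4]`

Notes to self on one methyl transfer, read from the drawing. N5 is a ring nitrogen in a six-membered ring, flanked by two ring carbons and carrying no substituent. A methoxy group sits on the ring carbon para to N5. C3 is a methyl carbon, bonded to three hydrogens and to Br4. On the right of the arrow N5 carries a formal plus charge, and Br4 stands alone as bromide: `COc1cc[n:5]cc1.[CH3:3][Br:4]>>COc1cc[n+:5]([CH3:3])cc1.[Br-:4]`. N5-C3 forms and C3-Br4 breaks. The step drawn here, read from left to right, is a Menshutkin-type alkylation of an azine at nitrogen by an alkyl halide.

Next, what one would expect from these structures alone. The forecaster pictured N5 attacking C3 from the side opposite Br4. It reasoned that forming and breaking at one carbon would happen in a single displacement, so it expected one transition state and no intermediate. The forecaster argued that two neutral partners giving two ions would create charge along the path, and that the medium would lower that cost without erasing it. The forecaster concluded that the transition state would be late. It also expected C3-Br4 to change before N5-C3, since the leaving bond should have to lengthen before the nitrogen could get close enough to bond. For the height, the forecaster reasoned that the methoxy group would lower the barrier relative to an unsubstituted ring.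

Now the path. What follows is electronic energy at B3LYP-D3(BJ)/ma-def2-SVP (with p functions on hydrogen) in a conductor-like polarizable continuum model of acetonitrile wherever nothing else is named, with each barrier counted from the complex of the two partners; the geometries were optimised in that medium too. Bond orders are Wiberg bond orders in the IAO basis. The atoms to watch are N5, C3 and Br4. 3% into the stretch of the path in which the bonds change, the electronic energy at B3LYP-D3(BJ)/ma-def2-SVP (with p functions on hydrogen) in a conductor-like polarizable continuum model of acetonitrile stands at 3.9 kcal/mol above the complex of the two partners; N5-C3 is 2.57 Å long (bond order 0.05), C3-Br4 is 1.99 Å long (0.93).

Where does the transition state lie? The transition state comes at 42% of the stretch of the path in which the bonds change. As for where it sits, the blind forecast that the transition state would be late does not hold: the two forming and breaking bonds have made 37% of their change in bond order at the transition state, on average: by that measure (under 40% early, over 60% late) it is early; where it lies on the way, in per cent of the stretch, is another measure. The blind forecast that the path would run in one stage holds: the path runs in one stage.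

Each of the two bonds has its own mark on the stretch. C3-Br4 reaches half of its change at 48% of the stretch of the path in which the bonds change, and N5-C3 reaches half of its change at 56% of that stretch. Concerning the sequence, the blind forecast that C3-Br4 would change before N5-C3 along the path has the numbers leaning in its favour: they put C3-Br4 ahead, though not by enough on every measure for a firm call.

How high is the climb? One number is a 15.6 kcal/mol barrier in electronic energy above the complex of the two partners at ωB97M-V/def2-TZVP//B3LYP-D3(BJ)/ma-def2-SVP (with p functions on hydrogen) in a conductor-like polarizable continuum model of acetonitrile. Right beside it stands a 10.6 kcal/mol barrier in electronic energy above the complex of the two partners at B3LYP-D3(BJ)/ma-def2-SVP (with p functions on hydrogen) in a conductor-like polarizable continuum model of acetonitrile. The blind forecast of 22.0 kcal/mol for the barrier in electronic energy above the complex of the two partners at B3LYP-D3(BJ)/ma-def2-SVP (with p functions on hydrogen) in a conductor-like polarizable continuum model of acetonitrile lies 11.4 kcal/mol over the calculated value.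

Back to N5-C3 and C3-Br4 at the top of the climb. 42% into the stretch of the path in which the bonds change, the electronic energy at B3LYP-D3(BJ)/ma-def2-SVP (with p functions on hydrogen) in a conductor-like polarizable continuum model of acetonitrile stands at 10.6 kcal/mol above the complex of the two partners; N5-C3 is 2.18 Å long (bond order 0.31), C3-Br4 is 2.37 Å long (0.58).

The point at 42% of that stretch is not the path's end: its energy stands 37.6 kcal/mol above the minimum at the product end of the path. The calculation gives a reaction energy of -27.0 kcal/mol in electronic energy between the minima at the two ends of the path at B3LYP-D3(BJ)/ma-def2-SVP (with p functions on hydrogen) in a conductor-like polarizable continuum model of acetonitrile.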